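In `CC(=O)[C:9](C)=[N+:2]=[N-:7].FC(F)(F)[C:1]#[N:8]>>CC(=O)[C@@:9]1(C)[N:2]=[N:7][N:8]=[C:1]1C(F)(F)F`, C9 of the diazo compound carries an acetyl group and a methyl group and is joined by a double bond to N2, the central nitrogen of the diazo unit, which bears a formal positive charge; the terminal nitrogen N7 bears a formal negative charge. In the second molecule a trifluoromethyl group sits on C1, the carbon of the cyano group, and C1 is joined to N8 by a triple bond. As drawn, from left to right, this step is a 1,3-dipolar cycloaddition of a diazo compound to a cyano group. Two new bonds join the molecules: C9-C1 forms between the diazo carbon and the cyano carbon, and N7-N8 forms between the terminal nitrogen and the cyano nitrogen. C9-N2 drops to a single bond, and C1-N8 drops from a triple to a double bond. New in the product is a five-membered ring of two carbon and three nitrogen atoms, in which N2 and N7 have lost their formal charges. C9, now a carbon with four single bonds, is a stereocentre. On geometries from B3LYP-D3(BJ)/def2-SVP throughout: electronic energies in the gas phase, with barriers from the separated molecules. The barrier of this step: 12.5 kcal/mol at B3LYP-D3(BJ)/def2-SVP; 17.3 kcal/mol at B3LYP-D3(BJ)/def2-TZVP; the move, +4.8 kcal/mol. Computed alike, 57 steps of its class show a median move of +3.5 kcal/mol; eight of ten of those steps lie between +2.4 kcal/mol and +7.0 kcal/mol: this step lies inside that span. Take what B3LYP-D3(BJ)/def2-SVP gives for the barrier of a next step computed alike, add the class's median, and the result estimates the B3LYP-D3(BJ)/def2-TZVP barrier within an allowance of 3.5 kcal/mol: of the steps counted, eight of ten or more bear that out. With nothing added this step's barriers at B3LYP-D3(BJ)/def2-SVP and at B3LYP-D3(BJ)/def2-TZVP lie 4.8 kcal/mol apart; the sum with the median is 16.0 kcal/mol, 1.3 kcal/mol the distance left: within the allowance. This step is not among the 57 steps counted.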